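Let's start with the groups, and you have them all in `C/[N:4]=[CH:7]/[C:3](C)=[CH:2]/N>>C[N:4]1[CH:7]=[C:3](C)[CH:2]1N`. A methyl group sits on N4, a second methyl group sits on C3, and an amino group sits on C2, while C7 bears one hydrogen and no other group. A class means here the same pattern of bonds that form, break or change their order, between the same elements; its members are steps of two public data sets, computed anew.

What is the starting molecule? Read along it and you meet N4, C7, C3 and C2 in that order, an open chain with a double bond at each end. N4 and C7 share one of these double bonds, which makes that end an imine. C3 and C2 share the other, and the amino group on C2 makes that end an enamine. Between the two double bonds stands the single bond C3-C7. C2 also bears one hydrogen. The nitrogen of the amino group carries no label, and none of the bonds that change touches it; the same goes for both methyl carbons.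

Which bonds have to change? Look at the two ends of the chain: C2 and N4 share no bond in the reactant, and here C2-N4 forms. How many bonds break? None. The other three bonds change their order. C3-C2 drops to a single bond, C7-N4 drops to a single bond, and C3-C7 rises to a double bond.

What do you get? A four-membered ring, closed by the new bond, with its one double bond on the side away from the amino group. N4 is now an amine nitrogen bearing its methyl group and two ring bonds, and C2 is a saturated ring carbon bearing the amino group and one hydrogen.

On geometries from B3LYP-D3(BJ)/def2-SVP throughout: electronic energies in the gas phase, with barriers from the minimum at the reactant end of the path. This step's barrier reads 38.5 kcal/mol at M06-2X/def2-TZVP and 37.1 kcal/mol at ωB97M-V/def2-TZVP, a move by -1.4 kcal/mol. Of its class 261 steps are computed alike: for them that move has a median of -1.6 kcal/mol, and eight of ten lie between -2.2 kcal/mol and -1.2 kcal/mol: this step lies inside that span. What to allow for on a next step of this class computed alike: 0.6 kcal/mol around the barrier at M06-2X/def2-TZVP with the class's median added, as in eight of ten or more of these steps. For this step too the sum came within the allowance: 36.9 kcal/mol, 0.2 kcal/mol from its barrier at ωB97M-V/def2-TZVP; taken as it is, the barrier at M06-2X/def2-TZVP misses that at ωB97M-V/def2-TZVP by 1.4 kcal/mol; this step is itself among the 261 steps counted.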